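`C[N+:6]([B-:8](F)(F)[CH2:7][C:5](c1ccccc1Cl)=[CH2:4])=[CH2:1]>>C[N:6]([B:8](F)F)[CH2:1][CH2:4][C:5](c1ccccc1Cl)=[CH2:7]`

`C[N+:6]([B-:8](F)(F)[CH2:7][C:5](c1ccco1)=[CH2:4])=[CH2:1]>>C[N:6]([B:8](F)F)[CH2:1][CH2:4][C:5](c1ccco1)=[CH2:7]`

The two reactions drawn here belong to one class: read from left to right, each is a transfer of the allyl group from boron to the imine carbon within the adduct of an allylborane with an imine, over a ring of six, giving an aminoborane.

Same in both: the whole reacting frame. Each reactant is one molecule. Its imine part has nitrogen N6, which carries a methyl group and a formal plus charge, doubly bonded to the methylene carbon C1. N6 is also bonded to boron B8, which carries two fluorines and a formal minus charge. The allyl unit hangs on B8: methylene carbon C7 is bonded to boron and to C5, and C5 is doubly bonded to the terminal methylene carbon C4. Going round, C1, N6, B8, C7, C5 and C4 are the six atoms of the ring. In both reactions C4-C1 forms and C7-B8 breaks. C4-C5 drops to a single bond, C5-C7 rises to a double bond, and N6-C1 drops to a single bond. The one group that is changed sits on C5, the central allyl carbon, which is bonded to both C4 and C7, the atoms at the forming and the breaking bond. The 2-chlorophenyl member has a six-membered benzene ring there, with chlorine on the ring carbon next to the point of attachment. The 2-furyl member has a five-membered furan ring, attached through the ring carbon next to its oxygen. Each product is a neutral aminoborane: N6 carries the methyl group, the difluoroboron unit and C1, and a two-carbon link through C1 and C4 runs from N6 to C5, with C7 now the terminal methylene carbon.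

The two barriers have the same kind of zero: the reactant at its lowest located minimum; each structure is the one optimised in the gas phase, with the solvent model added by a single-point calculation; all barriers here are electronic energies from one level, B3LYP-D3(BJ)/def2-SVP; no lower barrier is named where the two lie within 1.0 kcal/mol. For the 2-chlorophenyl member the barrier in the gas phase is 6.2 kcal/mol, for the 2-furyl member it is 3.3 kcal/mol; the gap is 2.9 kcal/mol, and the lower barrier is the 2-furyl member's. In a conductor-like polarizable continuum model of acetonitrile the calculation gives 8.3 kcal/mol for the 2-chlorophenyl member and 4.7 kcal/mol for the 2-furyl member: the two lie 3.6 kcal/mol apart, and the 2-furyl member has the lower barrier. Between the gas phase and the conductor-like model of acetonitrile the two barriers move by +2.1 kcal/mol (the 2-chlorophenyl member) and +1.4 kcal/mol (the 2-furyl member): the gap (the 2-furyl member's barrier less the 2-chlorophenyl member's) goes from -2.9 kcal/mol to -3.6 kcal/mol and so moves by 0.7 kcal/mol. Taking the counted pairs of the class together, 182 pairs of 134 reactions, the median size of a barrier's move is 2.0 kcal/mol, that of a gap's move 0.5 kcal/mol; 1.0 kcal/mol or less is the move of eight gaps in ten; of the 117 pairs whose gap is called in the gas phase, the order in the conductor-like model of acetonitrile is the same in 102, the reverse in none and too close to call in 15; this pair is one of those counted. When a further pair of the class is taken up, what the gap is in the gas phase serves as the estimate in the conductor-like model of acetonitrile, and eight of ten stay within 1.0 kcal/mol of that; the barriers themselves move at least twice as far: 2.0 kcal/mol in the median against 0.5 kcal/mol; the 1.0 kcal/mol comes from the spread of the gaps' moves and says nothing of the error of the continuum model. The gap of this pair moves by 0.7 kcal/mol, which lies within the 1.0 kcal/mol that covers eight cases of ten; the order of the two holds, with the 2-furyl member the lower in the gas phase as in the conductor-like model of acetonitrile.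

How often such an estimate holds was counted on some computed cases of the class; for further cases it may hold less often.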